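Which bonds does the step `C[C:4](C)=[C:9]=O.COC(=O)OC[CH:6]=[O:2]>>COC(=O)OC[C@H:6]1[C:4](C)(C)[C:9](=O)[O:2]1` make and lose, and what stands at its reacting atoms?

The step drawn here, read from left to right, is a [2+2] cycloaddition of a ketene with a carbonyl compound to a beta-lactone.

C4-C6 is a new bond, and C9-O2 is a new bond, each joining an atom of one reactant to an atom of the other. C4-C9 drops to a single bond, and C6-O2 drops to a single bond. The reactant `C[C:4](C)=[C:9]=O` is a ketene: C4 carries two methyl groups and a double bond to C9, and C9 carries a further double bond to its oxygen. The reactant `COC(=O)OC[CH:6]=[O:2]` is an aldehyde: C6 carries O2 by a double bond, one hydrogen, and a methylene group bonded to the oxygen of a methyl carbonate group. The product `COC(=O)OC[C@@H:6]1[O:2][C:9](=O)[C:4]1(C)C` is a beta-lactone, and its ring has four atoms, three carbons and one oxygen. C4 has four carbon neighbours in the product: its two methyl groups, C6 and C9. C6 bears four different groups and is drawn with one defined configuration. C9 is the carbonyl carbon of the lactone, and O2 is the ring oxygen.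

Both levels are run on one set of geometries, from B3LYP-D3(BJ)/def2-SVP; the comparison is of electronic energies in the gas phase; by reaction energy is meant the difference between the separate, relaxed molecules of the two sides. For this step the calculation gives a reaction energy of -36.3 kcal/mol at B3LYP-D3(BJ)/def2-SVP and of -30.0 kcal/mol at B3LYP-D3(BJ)/def2-TZVP; that is a shift of +6.3 kcal/mol. Over 383 counted steps of this class, the shift has a median of +6.3 kcal/mol, eight of ten from +5.4 kcal/mol to +7.4 kcal/mol; among those counted, this step lies inside that span. On a further step of the class, its reaction energy at B3LYP-D3(BJ)/def2-SVP plus 6.3 kcal/mol stands for the one at B3LYP-D3(BJ)/def2-TZVP; the margin is 1.1 kcal/mol, as far as that span reaches from the median; the margin tells how well the one level can stand in for the other in this class, not how accurate either is. On this step -36.3 kcal/mol plus 6.3 kcal/mol gives -30.0 kcal/mol, which is the value computed at B3LYP-D3(BJ)/def2-TZVP to the tenth. For steps of this kind the more reliable ωB97M-V/def2-TZVP puts the reaction energy about 7 kcal/mol lower than B3LYP-D3(BJ)/def2-TZVP does, which would make it about -37 kcal/mol for this step.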